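`C[C:2](C)(c1ccoc1)[c:1]1[n:7][o:3][c:5](=O)[o:9]1`

C2 carries two methyl groups and a furan ring, and its fourth bond goes to C1, a carbon of the second ring in the reactant. The whole step as drawn is `C[C:2](C)(c1ccoc1)[c:1]1[n:7][o:3][c:5](=O)[o:9]1>>C[C:2](C)(c1ccoc1)[N:7]=[C:1]=[O:9].O=[C:5]=[O:3]`. As drawn, from left to right, this step is a loss of carbon dioxide from a dioxazolone to an isocyanate (the Lossen type).

The reactant's second ring is five-membered, with one nitrogen, two oxygens and two carbons. From C1 it runs through N7, O3, C5 and O9 and back to C1. C5 also bears a carbonyl oxygen outside the ring. The product side holds two separate molecules: the isocyanate `CC(C)(N=C=O)c1ccoc1` and carbon dioxide, `O=C=O`.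

C2-N7 is the new bond: C2 passes from C1 to N7. C2-C1 breaks, N7-O3 breaks and C5-O9 breaks. C1-O9 rises to a double bond, and O3-C5 rises to a double bond as well. In the isocyanate, N7 is bonded to C2 and C1, and C1 stands between N7 and O9 in an open chain. The carbon dioxide is made up of C5, its carbonyl oxygen and O3, which was a ring atom in the reactant.

The energies are electronic, in the gas phase; reaction energies are differences between the separate, relaxed molecules of the two sides; only the level of the energy changes: the geometries are those of B3LYP-D3(BJ)/def2-SVP. This step's reaction energy reads -39.6 kcal/mol at M06-2X/def2-TZVP and -38.2 kcal/mol at ωB97M-V/def2-TZVP: the reaction energy shifts by +1.4 kcal/mol. Over 256 counted steps of this class, the median shift is +1.6 kcal/mol and eight of ten fall between +1.4 kcal/mol and +1.9 kcal/mol; this step, one of those counted, lies at the lower end of that span. For a further step of this class, its reaction energy at M06-2X/def2-TZVP plus 1.6 kcal/mol stands for the one at ωB97M-V/def2-TZVP, give or take 0.3 kcal/mol, that span's farthest reach from its median; that margin is on the change of level alone. On this step: -39.6 kcal/mol plus 1.6 kcal/mol gives -38.0 kcal/mol, against -38.2 kcal/mol at ωB97M-V/def2-TZVP, 0.2 kcal/mol away, inside the margin.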